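How high is the barrier of this one step, `[C@@]1(O)(C)CC[C@@H]2[C@]([C@H]1C[c:9]1c(O)c[c:6]([cH:4][c:1]1C)[O:5][CH2:7][CH:2]=[CH2:3])(C)CCCC2(C)C>>OC1[C:9](C[C@@H]2[C@@]3([C@H](C(CCC3)(C)C)CC[C@@]2(C)O)C)=[C:1]([C@H:4]([CH2:3][CH:2]=[CH2:7])[C:6](C=1)=[O:5])C`?

I read the left side. C7 is bonded to O5, and O5 sits on ring carbon C6. C7 carries C2, and C2 and C3 share the terminal double bond. Next to C6 stands C4, which bears a hydrogen. Beyond C4 comes C1 with its methyl group. Beyond C1 comes C9, which holds the methylene link to the large ring system.

Now the right side. C3 is bonded to C4. O5 and C7 are no longer bonded. So C3-C4 forms and C7-O5 breaks. Those are the two bonds I must track. The rest I read bond by bond. O5-C6 turns into a double bond, and C6-C4 drops to a single bond. C4-C1 becomes single, and C1-C9 turns into a double bond. C2-C7 turns into a double bond, and C3-C2 turns into a single bond.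

In kind, the step is a Claisen rearrangement of an allyl aryl ether.

Now the saddle point. How long are the forming bond and the breaking bond there? The saddle point shows 2.16 Å for C3-C4 and 2.02 Å for C7-O5 at the transition state.

The bond orders are of Wiberg's kind, by GFN2-xTB.

How far has each of the two bonds changed? The new bond carries a bond order of 0.35 for C3-C4 at the transition state, and the old one carries a bond order of 0.36 for C7-O5. What of the double bond that moves within the allyl unit? Those carbons show a bond order of 1.46 for C2-C7 and a bond order of 1.47 for C3-C2. And the two bonds that become double in the ring region? Here I find a bond order of 1.40 for O5-C6 and a bond order of 1.52 for C1-C9.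

Now the height. Gas-phase electronic energy is meant, counted from the minimum on the reactant side, save where noted.

The source of both energies and geometries is OrbMol v2, which is a neural network potential.

I commit to the answer: this step costs a 36.4 kcal/mol barrier. Where does the product side stand? The calculation shows a reaction energy that comes to 4.7 kcal/mol from one end of the path to the other. One starting conformer underlies the barrier. The potential was trained to match ωB97M-V/def2-TZVPD. The energy of the saddle point was lowered by three tenths of a kcal/mol, to match DFT on related steps.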